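Looking at `CC(N)[C:6]1(O)[O:2][NH:8]1`, the forecaster thought first of a three-membered ring that should want to open. The ring holds C6, O2 and N8. C6 also carries a hydroxyl group and the side chain with the methyl and amino groups. In the product `[H]/[O+]=[C:6](/[C@H](C)N)[NH:8][O-:2]` the ring is gone: C6-O2 breaks, O2 stays on N8 with a formal negative charge, and the hydroxyl oxygen is drawn with a double bond to C6 and a formal positive charge.

The forecaster reasoned that opening the small ring should release energy. It reasoned that a lone pair on the hydroxyl oxygen would push into C6 as the ring bond stretched, and that this push should steady the positive character growing on C6. The forecaster thought the lone pair on N8 could feed in as well, and that O2 should take up negative charge without much trouble. With two neighbouring lone pairs helping a step of a single molecule, the forecaster expected a climb that should be easy to manage. From that it inferred that the saddle point would lie about midway along the stretch, and that the ring bond should be stretched past an ordinary single bond but short of complete separation.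

Now the calculation, geometry to begin with. As for the course of the path, the path runs in one stage. The ring bond starts with a C6-O2 distance of 1.39 Å at the reactant end of the path, and the saddle point shows a C6-O2 distance of 2.00 Å at the transition state. The vibrational analysis there gives a single imaginary frequency of 538i cm-1.

A note to myself on what the electronic numbers mean: the charges are IAO charges and the bond orders are of Wiberg's kind, in the IAO basis, at B3LYP-D3(BJ)/def2-SVP. At the saddle point the calculation gives C6-O2 with a bond order of 0.31 at the transition state and C6-N8 with a bond order of 1.29. On how far the cleavage has come, C6-O2 has made 92% of its change in bond order. For the leaving oxygen the calculation gives O2 with a charge of -0.36 e at the reactant end of the path and then O2 with a charge of -0.60 e at the transition state. For the ring carbon it gives C6 with a charge of 0.49 e at the reactant end of the path and then C6 with a charge of 0.49 e at the transition state.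

Next the energies, with the convention written down once: barriers are counted from the minimum at the reactant end of the path; unless something else is named they are given in electronic energy, in the gas phase, at ωB97M-V/def2-TZVP//B3LYP-D3(BJ)/def2-SVP. For the ring opening the calculation gives a barrier of 39.0 kcal/mol in electronic energy above the minimum at the reactant end of the path at ωB97M-V/def2-TZVP//B3LYP-D3(BJ)/def2-SVP in the gas phase. Across the whole step it gives a reaction energy of -4.5 kcal/mol in electronic energy between the minima at the two ends of the path at ωB97M-V/def2-TZVP//B3LYP-D3(BJ)/def2-SVP in the gas phase.

Item by item, then. On the length of the breaking bond: the blind forecast of 1.90 Å for C6-O2 at the transition state came out 0.10 Å too short, which counts as a hit. On the place of the saddle point along the path: the blind forecast that the transition state would be central does not hold: the transition state is late. On the height of the climb: the blind forecast of 17.0 kcal/mol for the barrier in electronic energy above the minimum at the reactant end of the path at ωB97M-V/def2-TZVP//B3LYP-D3(BJ)/def2-SVP in the gas phase came out 22.0 kcal/mol too low.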